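`O=C1CC[N+:9](=[CH2:3])[N-:6]1.CC[C:8]#[C:5]C>>CC[C:8]1=[C:5](C)[N:6]2C(=O)CC[N:9]2[CH2:3]1`

`O=C1CC[N+:9](=[CH2:3])[N-:6]1.CO[C:8]#[C:5]C>>CO[C:8]1=[C:5](C)[N:6]2C(=O)CC[N:9]2[CH2:3]1`

Taken from left to right as drawn, each of the two reactions is a 1,3-dipolar cycloaddition of an azomethine imine to an alkyne.

The single change between the two reactions is the group on C8: an ethyl group in the ethyl member, a methoxy group in the methoxy member. On the left-hand side of each stand two molecules. One is a five-membered ring in which N9 and N6 are bonded to each other, with a carbonyl carbon bonded to N6; N9 carries the positive formal charge and, by a double bond, the exocyclic methylene carbon C3, and N6 carries the negative formal charge. The other is an alkyne with a methyl group on C5 and the varied group on C8. On the right-hand side of each stands one bicyclic molecule, in which a new five-membered ring of N6, C5, C8, C3 and N9 shares the N6-N9 bond with the original ring. Two bonds are new there: C3-C8 and N6-C5. C3-N9 drops to a single bond, C8-C5 is drawn as a double bond in place of the triple bond, and the formal charges are gone. The changed group sits on C8, an atom whose bonds change, on both sides: on an alkyne carbon at the left, on the ring carbon bonded to C3 at the right. The ethyl group is attached through carbon, the methoxy group through oxygen.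

Neither the kind of energy nor the medium changes: each number is an electronic reaction energy in the gas phase; right-hand side less left-hand side, taken between the separate, relaxed molecules of the two sides: that is either member's reaction energy; which member has the lower, that is the more negative, reaction energy is said only for differences above 1.0 kcal/mol; reactants and products keep the structures optimised at B3LYP-D3(BJ)/def2-SVP, at whichever level their energy is computed.

At B3LYP/def2-SVP the reaction energy of the ethyl member is -51.2 kcal/mol and that of the methoxy member -58.0 kcal/mol; the two differ by 6.8 kcal/mol, with the methoxy member the lower.

At B3LYP-D3(BJ)/def2-SVP, -59.8 kcal/mol is computed as the reaction energy of the ethyl member, -65.7 kcal/mol as that of the methoxy member; the two differ by 5.9 kcal/mol, with the methoxy member the lower.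

The difference, the methoxy member's reaction energy less the ethyl member's, is what a formal exchange would cost or give: the methoxy member's reaction forwards together with the ethyl member's backwards.

On going from B3LYP/def2-SVP to B3LYP-D3(BJ)/def2-SVP the reaction energy of the ethyl member shifts by -8.6 kcal/mol, the one of the methoxy member by -7.7 kcal/mol; with its sign, the difference is -6.8 kcal/mol before and -5.9 kcal/mol after the change, 0.9 kcal/mol apart.

For 263 counted pairs from 257 reactions of the class, this change of level shifts a reaction energy by 7.6 kcal/mol and the difference within a pair by 0.6 kcal/mol, median sizes; in eight pairs out of ten the difference changes by at most 0.9 kcal/mol; ranking is possible at B3LYP/def2-SVP for 214 pairs: at B3LYP-D3(BJ)/def2-SVP the ranking comes out the same in 193, opposite in none, too close to call in 21; this pair was itself counted for the class.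

For one more pair from the class, the difference at B3LYP-D3(BJ)/def2-SVP can be put equal to the one at B3LYP/def2-SVP, a rule that is off by 0.9 kcal/mol or less eight times out of ten; the lower member stays the lower in 193 of 214 pairs that can be ranked; for a single reaction energy the median shift is 7.6 kcal/mol: at least twice a difference's 0.6 kcal/mol; whether either level is right in itself, these counts do not say.

This pair: a change of 0.9 kcal/mol in the difference, within the 0.9 kcal/mol that covers eight pairs in ten; and the methoxy member keeps the lower reaction energy from B3LYP/def2-SVP to B3LYP-D3(BJ)/def2-SVP.

How often such an estimate holds was counted on some computed cases of the class; for further cases it may hold less often.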